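`C/[C:2](c1ccccc1)=[S+:4]\[O-:7].FC(F)(F)[C:3]#[CH:6]`

I read the structures first. C2 carries a methyl group and a phenyl ring, and a double bond ties it to S4. S4 carries O7. S4 bears the positive formal charge, O7 the negative one. The other partner has two reacting carbons. C3 carries the trifluoromethyl group, C6 carries a hydrogen, and a triple bond joins them. I write the step down as drawn: `C/[C:2](c1ccccc1)=[S+:4]\[O-:7].FC(F)(F)[C:3]#[CH:6]>>C[C@:2]1(c2ccccc2)[S:4][O:7][CH:6]=[C:3]1C(F)(F)F`. The step drawn here, read from left to right, is a 1,3-dipolar cycloaddition of a sulfine (a thiocarbonyl oxide) to an alkyne.

Now I read the right-hand side. Two bonds form: C2-C3 and O7-C6. I note the pairing. C3, with the trifluoromethyl group, binds C2, the carbon with methyl and phenyl. C6, with its hydrogen, binds O7. C2-S4 drops to a single bond. C3-C6 is triple on the left and double on the right. S4-O7 is drawn single on both sides. The ring on the right has five atoms: C2, S4, O7, C6 and C3. C2 holds four single bonds there, to methyl, phenyl, S4 and C3. Both formal charges are gone on the right. That is all the drawing gives me.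

The rest needs numbers, and I fix their terms now. What follows is electronic energy at B3LYP-D3(BJ)/def2-SVP in the gas phase wherever nothing else is named, with each barrier counted from the complex of the two partners. Bond orders are Wiberg bond orders in the IAO basis.

Where does the transition state lie? The transition state comes at 36% of the stretch of the path in which the bonds change. At that point I check C2-C3 and O7-C6. At 36% of the stretch of the path in which the bonds change the electronic energy at B3LYP-D3(BJ)/def2-SVP in the gas phase is 16.4 kcal/mol above the complex of the two partners, with C2-C3 at 2.41 Å (bond order 0.24), O7-C6 at 1.98 Å (0.38).

How high is the barrier? The climb comes out as a 16.4 kcal/mol barrier in electronic energy above the complex of the two partners at B3LYP-D3(BJ)/def2-SVP in the gas phase. Right beside it stands a 23.7 kcal/mol barrier in electronic energy above the complex of the two partners at ωB97M-V/def2-TZVP//B3LYP-D3(BJ)/def2-SVP in the gas phase.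

How far have the bond changes come at the transition state? Judged by how far the bond changes have come at the transition state, 28% on average (under 40% early, over 60% late), the transition state is early; the per cent of the stretch says where it lies on the way, which is another measure. The path has a single stage.

I commit to that and move on. I turn to C2-C3 and O7-C6 once again, in the stretch toward the right-hand side. At 99% of the stretch of the path in which the bonds change the electronic energy at B3LYP-D3(BJ)/def2-SVP in the gas phase is 38.2 kcal/mol below the complex of the two partners, with C2-C3 at 1.66 Å (bond order 0.91), O7-C6 at 1.37 Å (1.08).

The point at 99% of that stretch is not the path's end: its energy stands 16.8 kcal/mol above the minimum at the product end of the path. The step has a reaction energy of -55.0 kcal/mol in electronic energy between the minima at the two ends of the path at B3LYP-D3(BJ)/def2-SVP in the gas phase. A basis as small as def2-SVP describes oxidised sulfur poorly. This step's reaction energy is better taken from ωB97M-V/def2-TZVP, which on the same geometries gives -47.7 kcal/mol.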